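On seeing the structures, the forecaster thought of a shift of a methyl group between neighbouring carbons. The step is `CC(C)=[C:1]([C-:4]=[NH2+:5])[CH3:3]>>CC(C)=[C:1]=[C:4]([NH2:5])[CH3:3]`. As drawn, the methyl carbon C3 is bonded to C1 in the reactant `CC(C)=[C:1]([CH3:3])[C-:4]=[NH2+:5]` and to C4 in the product `CC(C)=[C:1]=[C:4]([CH3:3])[NH2:5]`. The bond C3-C1 breaks and the bond C3-C4 forms. The three reacting carbons C1, C3 and C4 make up a ring of three atoms at the saddle point. The reactant is drawn with a negative formal charge on C4 and a positive one on N5, and the product is drawn with no formal charges.

The forecaster reasoned that a change from a charge-separated species to a neutral one should release a good deal of energy. It reasoned that a methyl group bonded in part to two carbons at once should be costly. The forecaster argued that the carbanion character at the receiving carbon and the driving force should pull the barrier down again. The forecaster concluded that the barrier would be of middling height. From the expected release of energy the forecaster inferred that the transition state should look like the reactant, and it therefore expected an early one. The breaking bond was expected to be stretched only somewhat beyond its normal length, while the forming bond was expected to be still long, the longer of the two.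

The RGD1 data set gives the saddle point and the energies: electronic energies at B3LYP-D3/TZVP in the gas phase, each side as the set optimised it. Ours, on the set's geometries, are the bond orders (Wiberg, IAO basis) and the IAO charges, at B3LYP-D3(BJ)/def2-SVP. The set assigned the saddle point to this reaction with a trained classifier, and it reports no path followed from it at a DFT level.

The geometry of the three-membered ring comes before the energies. The calculation gives C3-C4 at 1.89 Å and C3-C1 at 1.94 Å at the transition state. The bond orders of the same two contacts are given as a C3-C4 bond order of 0.50 and a C3-C1 bond order of 0.47. On the share of the change that these values stand for: on average the two forming and breaking bonds stand at 51% of their change in bond order. The two bonds beside the migrating methyl group show a C4-C1 bond order of 1.55 and a C4-N5 bond order of 1.27. The migrating carbon carries a charge of -0.36 e on C3, and the receiving carbon carries a charge of -0.09 e on C4.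

Next come the energies. For the forward direction the calculation gives a 46.5 kcal/mol barrier above the reactant. Between the two sides it gives a reaction energy that comes to -19.8 kcal/mol. For the way back it gives a reverse barrier of 66.3 kcal/mol above the product.

The verdicts can now be taken item by item. On the height of the saddle point: the blind forecast of 24.0 kcal/mol for the barrier was 22.5 kcal/mol too low. On the forming bond: the blind forecast of 2.05 Å for C3-C4 at the transition state was 0.16 Å too long. On the breaking bond: the forecast of 1.85 Å for C3-C1 was 0.09 Å too short, which counts as a hit. On the position of the saddle point between the two sides: the blind forecast that the transition state would be early does not hold: the saddle point is central.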